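Let us start with what we have on the board: `C[CH:4]([NH:5][NH:9]N)[CH3:7]>>C[CH-:4]/[NH+:5]=[N:9]\N.[CH4:7]`. On the left, C4 carries a hydrogen, two methyl groups, one of them with the labelled carbon C7, and the nitrogen N5. N5 has a hydrogen of its own and is joined to N9, which carries H9 and an amino group. C4 and N9 are both bonded to N5, with the methyl carbon C7 on one of them and H9 on the other.

On the right we see methane and a chain that keeps C4, N5, N9 and the amino group, drawn with a negative charge on C4 and a positive charge on N5. We can read the changes from the two sides. C7-H9 forms, C4-C7 breaks and N9-H9 breaks, so the methyl group leaves C4 and takes H9 from N9. N5-N9 rises to a double bond.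

At the saddle point the reacting atoms C4, N5, N9, H9 and C7 form a ring of five atoms. We have that saddle point and the minima on both sides optimised at B3LYP-D3(BJ)/def2-SVP. Each of the other levels on the board is a single point on those geometries.

So we have three questions. How high is the barrier? What does each of the other levels give for this saddle point? And how far does each of those numbers lie from the one at the level of the geometry?

We need a convention for the energies: barriers are counted from the minimum at the reactant end of the path; unless something else is named they are given in electronic energy, in the gas phase, at B3LYP-D3(BJ)/def2-SVP. The calculation gives a barrier of 69.8 kcal/mol in electronic energy above the minimum at the reactant end of the path at B3LYP-D3(BJ)/def2-SVP in the gas phase. Next on the board we write a barrier of 70.4 kcal/mol in electronic energy above the minimum at the reactant end of the path at B3LYP/def2-SVP//B3LYP-D3(BJ)/def2-SVP in the gas phase. Then comes a barrier of 76.1 kcal/mol in electronic energy above the minimum at the reactant end of the path at M06-2X/def2-TZVP//B3LYP-D3(BJ)/def2-SVP in the gas phase. The last entry is a barrier of 76.2 kcal/mol in electronic energy above the minimum at the reactant end of the path at ωB97M-V/def2-TZVP//B3LYP-D3(BJ)/def2-SVP in the gas phase.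

What about the two ends of the path? We start this column with a reaction energy of 22.0 kcal/mol in electronic energy between the minima at the two ends of the path at B3LYP-D3(BJ)/def2-SVP in the gas phase. Below it stands a reaction energy of 20.4 kcal/mol in electronic energy between the minima at the two ends of the path at B3LYP/def2-SVP//B3LYP-D3(BJ)/def2-SVP in the gas phase. The third line has a reaction energy of 27.6 kcal/mol in electronic energy between the minima at the two ends of the path at M06-2X/def2-TZVP//B3LYP-D3(BJ)/def2-SVP in the gas phase. The column closes with a reaction energy of 28.6 kcal/mol in electronic energy between the minima at the two ends of the path at ωB97M-V/def2-TZVP//B3LYP-D3(BJ)/def2-SVP in the gas phase.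

Now we take the barriers again, as differences, in the order we used for the levels. Going from B3LYP-D3(BJ)/def2-SVP to B3LYP/def2-SVP//B3LYP-D3(BJ)/def2-SVP, in electronic energy in the gas phase, moves the barrier, counted from the minimum at the reactant end of the path, by 0.6 kcal/mol, which counts as about the same. On the next line, going from B3LYP-D3(BJ)/def2-SVP to M06-2X/def2-TZVP//B3LYP-D3(BJ)/def2-SVP, in electronic energy in the gas phase, raises the barrier, counted from the minimum at the reactant end of the path, by 6.3 kcal/mol. And on the last line, going from B3LYP-D3(BJ)/def2-SVP to ωB97M-V/def2-TZVP//B3LYP-D3(BJ)/def2-SVP, in electronic energy in the gas phase, raises the barrier, counted from the minimum at the reactant end of the path, by 6.4 kcal/mol.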